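In `CC[C:8]#[N+:4][CH2-:3].CO[C:1]#[C:2]C>>CC[C:8]1=[N:4][CH2:3][C:1](OC)=[C:2]1C` two bonds have to be made: C8-C2 and C3-C1. The drawing marks none as broken. C8 carries the ethyl group and is triply bonded to N4. N4 bears the formal positive charge, and C3, a methylene end, bears the formal negative one. In the other reactant, C1 carries the methoxy group and C2 the methyl group. C2-C1 is a triple bond on the left of the equation and a double bond on the right, and so is C8-N4.

Which atoms meet which, and what do the new bonds close? C8 meets C2 and C3 meets C1, so the methoxy group ends up on the ring carbon next to C3, and the methyl group on the ring carbon next to C8. The five-membered ring of the product holds C8, N4, C3, C1 and C2.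

As drawn, from left to right, this step is a 1,3-dipolar cycloaddition of a nitrile ylide to an alkyne.

Where do the structures of this step come from? The saddle point and the minima on both sides were optimised at B3LYP-D3(BJ)/def2-SVP. The other two levels, PBE0-D3(BJ)/def2-SVP and ωB97X-D/def2-SVP, taken in that order, are single points on those structures.

Two questions stay open. How far does each of the other levels shift the barrier to this ring closure? And what is the barrier itself at each level?

Unless the sentence names something else, read every energy as electronic energy at B3LYP-D3(BJ)/def2-SVP in the gas phase and every barrier as measured from the separated molecules.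

For the first of the two single points, with B3LYP-D3(BJ)/def2-SVP as the reference, PBE0-D3(BJ)/def2-SVP//B3LYP-D3(BJ)/def2-SVP moves the barrier, counted from the separated molecules, by no more than 0.6 kcal/mol, in electronic energy in the gas phase: the two values count as about the same.

For the second, with B3LYP-D3(BJ)/def2-SVP as the reference, ωB97X-D/def2-SVP//B3LYP-D3(BJ)/def2-SVP gives a barrier, counted from the separated molecules, that is 2.4 kcal/mol higher, in electronic energy in the gas phase.

How high, then, is the barrier that the two reactants have to pass on the way to the ring? In the calculation, keeping the structures of the saddle point and of the minima on both sides as B3LYP-D3(BJ)/def2-SVP gave them, the barrier in electronic energy above the separated molecules in the gas phase is 7.6 kcal/mol at B3LYP-D3(BJ)/def2-SVP, 7.0 kcal/mol at PBE0-D3(BJ)/def2-SVP and 10.0 kcal/mol at ωB97X-D/def2-SVP.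

One question is left: how much energy lies between the two sides of the equation? The series opens with a reaction energy of -100.9 kcal/mol at B3LYP-D3(BJ)/def2-SVP in the gas phase, in electronic energy, between the separate, relaxed molecules of the two sides. Next comes a reaction energy of -111.2 kcal/mol at PBE0-D3(BJ)/def2-SVP//B3LYP-D3(BJ)/def2-SVP in the gas phase, in electronic energy, between the separate, relaxed molecules of the two sides. It closes with a reaction energy of -108.9 kcal/mol at ωB97X-D/def2-SVP//B3LYP-D3(BJ)/def2-SVP in the gas phase, in electronic energy, between the separate, relaxed molecules of the two sides.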